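`[N:2]1([CH3:6])[CH2:3][CH2:5][CH:8]([n:7]2ncc(Nc3nccc(n3)-c3n4c(cccc4)nc3-c3ccc(F)cc3)c2)[CH2:4][CH2:1]1`

An imidazopyridine core carries a para-fluorophenyl ring on its imidazole part and, on the neighbouring carbon, a pyrimidine; an amino bridge leads from that pyrimidine to a pyrazole, whose ring nitrogen N7 holds a piperidine through C8: `[N:2]1([CH3:6])[CH2:3][CH2:5][CH:8]([n:7]2ncc(Nc3nccc(n3)-c3n4c(cccc4)nc3-c3ccc(F)cc3)c2)[CH2:4][CH2:1]1`.

No bond forms or breaks: this is a piperidine ring leaving its chair.

The atoms in motion are C1, C4, C8, C5, C3 and N2, the whole of the piperidine. C8 carries the pyrazole through N7 and is flanked by C4 and C5, while N2 faces it across the ring, carries the methyl group C6 and is flanked by C1 and C3. Every other ring carbon is a methylene.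

The neural network potential OrbMol v2 gave both geometries and energies.

The drawing fixes the connections of the ring and leaves its shape open. How do the pyrazole on C8 and the methyl group on N2 stand in the chair? Is this chair the lower form of the ring? Which shape does the ring reach on leaving it? How far does the pucker go, and does the geometry at N2 change on the way? What does the step cost in energy?

In the chair, N7 on C8 is equatorial and C6 on N2 is axial. Whether this chair is the lower of the two was not computed. The ring begins as a chair and ends as a twist-boat. The total pucker of the ring reads 0.56 Å at the transition state, against 0.56 Å in the chair and 0.78 Å in the twist-boat. In the chair the sum of the three bond angles at N2 is about 335°, at the transition state 339°, in the twist-boat about 335°.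

The potential stands in for ωB97M-V with def2-TZVPD.

Energies along this path are taken at the chair, the transition state and the twist-boat.

Gas-phase electronic energy is meant, measured from the starting form, save where noted.

The path from the chair crosses a 10.8 kcal/mol barrier in electronic energy.

The path started from one starting conformer.

The same crossing carries a free energy barrier of 11.7 kcal/mol at 298 K (low modes after Grimme). The second minimum sits 4.5 kcal/mol above the first in electronic energy. The profile also holds 6.3 kcal/mol in electronic energy for the reverse step. The free energy of the step at 298 K comes to 4.9 kcal/mol.

This is the first leg of a ring inversion; the way on to the other chair was not computed.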